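`CC(=O)O/[C:8]([CH:5]=[CH2:4])=[CH:10]/[CH:6]=[CH:1]\[C:3](C)=[CH2:11]`

C4-C11 is the one bond we have to make, and the drawing has no sigma bond to break, so let us put the step on the board: `CC(=O)O/[C:8]([CH:5]=[CH2:4])=[CH:10]/[CH:6]=[CH:1]\[C:3](C)=[CH2:11]>>CC(=O)O[C:8]1=[CH:5]/[CH2:4][CH2:11]\[C:3](C)=[CH:1]/[CH:6]=[CH:10]\1`. C4 and C11 are the two methylene ends of the chain, so joining them closes a ring. The product is an eight-membered ring. The chain has an acetoxy group on C8 and a methyl group on C3. Reading along it, C4-C5, C8-C10, C6-C1 and C3-C11 drop to single bonds, while C5-C8, C10-C6 and C1-C3 rise to double bonds.

As drawn, from left to right, this step is an 8 pi electrocyclic ring closure of an octatetraene. The barrier is counted from the lowest conformer of the tetraene; the reactant end of the computed path is a coiled form of the chain that lies above that conformer, so a height counted from that end is smaller and is not the barrier of the reaction.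

Now our questions. How high is the climb to the saddle point? How does that height read in each kind of energy? What do other levels make of the same geometries, and what does a continuum medium do to the height?

We start by fixing our terms: the level is ωB97M-V/def2-TZVP//B3LYP-D3(BJ)/def2-SVP in the gas phase, the energies are given in electronic energy and a barrier is counted from the reactant at its lowest located minimum, unless something else is named. On that footing the calculation has a barrier that comes to 14.0 kcal/mol in electronic energy above the reactant at its lowest located minimum at ωB97M-V/def2-TZVP//B3LYP-D3(BJ)/def2-SVP in the gas phase. Zero-point energy brings us to a barrier that comes to 13.8 kcal/mol in electronic energy with zero-point energy above the reactant at its lowest located minimum at ωB97M-V/def2-TZVP//B3LYP-D3(BJ)/def2-SVP in the gas phase. By enthalpy of activation we mean the enthalpy of the saddle point minus that of the reactant. On the enthalpy line of the board we write a barrier that comes to 13.1 kcal/mol in enthalpy above the reactant at its lowest located minimum at ωB97M-V/def2-TZVP//B3LYP-D3(BJ)/def2-SVP in the gas phase. Free energy is the next line, and there we have a barrier that comes to 15.3 kcal/mol in free energy (harmonic, 1 atm) above the reactant at its lowest located minimum at ωB97M-V/def2-TZVP//B3LYP-D3(BJ)/def2-SVP in the gas phase. The change of standard state gives a barrier that comes to 15.3 kcal/mol in free energy (harmonic, 1 M) above the reactant at its lowest located minimum at ωB97M-V/def2-TZVP//B3LYP-D3(BJ)/def2-SVP in the gas phase. Treating the low modes after Grimme, we note a barrier that comes to 14.6 kcal/mol in free energy (low modes after Grimme, 1 atm) above the reactant at its lowest located minimum at ωB97M-V/def2-TZVP//B3LYP-D3(BJ)/def2-SVP in the gas phase, and for the other standard state a barrier that comes to 14.6 kcal/mol in free energy (low modes after Grimme, 1 M) above the reactant at its lowest located minimum at ωB97M-V/def2-TZVP//B3LYP-D3(BJ)/def2-SVP in the gas phase.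

We turn to the other levels and put them side by side: with the saddle point and the minima on both sides kept as optimised at B3LYP-D3(BJ)/def2-SVP, the barrier in electronic energy above the reactant at its lowest located minimum in the gas phase comes to 11.4 kcal/mol at B3LYP-D3(BJ)/def2-SVP, 10.8 kcal/mol at PBE0-D3(BJ)/def2-TZVP, 12.8 kcal/mol at ωB97X-D/6-311+G(d,p), 13.4 kcal/mol at ωB97X-D/def2-TZVP and 14.0 kcal/mol at ωB97M-V/def2-TZVP. Taking them one at a time, set against B3LYP-D3(BJ)/def2-SVP, PBE0-D3(BJ)/def2-TZVP//B3LYP-D3(BJ)/def2-SVP moves the barrier, counted from the reactant at its lowest located minimum, by 0.6 kcal/mol: the two values count as about the same; both barriers are in electronic energy in the gas phase. We write beside that entry that set against B3LYP-D3(BJ)/def2-SVP, ωB97X-D/6-311+G(d,p)//B3LYP-D3(BJ)/def2-SVP raises the barrier, counted from the reactant at its lowest located minimum, by 1.4 kcal/mol; both barriers are in electronic energy in the gas phase. The next entry on the board says that set against B3LYP-D3(BJ)/def2-SVP, ωB97X-D/def2-TZVP//B3LYP-D3(BJ)/def2-SVP raises the barrier, counted from the reactant at its lowest located minimum, by 2.0 kcal/mol; both barriers are in electronic energy in the gas phase.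

Last come the continuum media, two models for each of two solvents. For the first solvent, the barrier, counted from the reactant at its lowest located minimum, moves by 0.4 kcal/mol on the way from the gas phase into a conductor-like polarizable continuum model of acetonitrile, at B3LYP-D3(BJ)/def2-SVP, in electronic energy: the two values count as about the same, and the barrier, counted from the reactant at its lowest located minimum, moves by 0.9 kcal/mol on the way from the gas phase into the SMD (solvation model based on density) continuum model of acetonitrile, at B3LYP-D3(BJ)/def2-SVP, in electronic energy: the two values count as about the same. For the second solvent, the barrier, counted from the reactant at its lowest located minimum, moves by 0.2 kcal/mol on the way from the gas phase into a conductor-like polarizable continuum model of toluene, at B3LYP-D3(BJ)/def2-SVP, in electronic energy: the two values count as about the same, and the barrier, counted from the reactant at its lowest located minimum, moves by 0.8 kcal/mol on the way from the gas phase into the SMD (solvation model based on density) continuum model of toluene, at B3LYP-D3(BJ)/def2-SVP, in electronic energy: the two values count as about the same.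

The step comes to a reaction energy of -23.9 kcal/mol in electronic energy between the minima at the two ends of the path at B3LYP-D3(BJ)/def2-SVP in the gas phase. It ends with a reaction energy of -26.9 kcal/mol in electronic energy between the minima at the two ends of the path at ωB97M-V/def2-TZVP//B3LYP-D3(BJ)/def2-SVP in the gas phase.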